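`C=[C:5](/[C:8](C)=[CH:6]\C)[CH:4](N)[NH2:7]`

C6-H7 forms in this step, while N7-H7 and C4-C5 break. In the same step C4-N7 rises to a double bond, C5-C8 rises to a double bond, and C8-C6 drops to a single bond. The hydrogen H7 travels from N7 to C6, and at the transition state the reacting atoms C4, C5, C8, C6, H7 and N7 form a ring of six atoms. The reactant `C=[C:5](/[C:8](C)=[CH:6]\C)[CH:4](N)[NH2:7]` comes apart into `[H]/N=C\N` and `C=[C:5]=[C:8](C)[CH2:6]C`; its partner `C=[C:5](/[C:8](N)=[CH:6]\C)[CH:4](N)[NH2:7]` gives `[H]/N=C\N` as well, beside `C=[C:5]=[C:8](N)[CH2:6]C`. The two reactants differ in one group, the one on C8: a methyl group in the methyl member, an amino group in the amino member. This group sits on a reacting atom, with C6 on one side and C5 on the other, and C8 keeps it throughout. What does this one exchange do to the barrier? And which of the three bonds that form or break responds at the transition state, and in which direction?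

What follows is electronic energy at ωB97M-V/def2-TZVP on geometries from B3LYP-D3(BJ)/def2-SVP in the gas phase wherever nothing else is named, with each barrier counted from the minimum at the reactant end of the path. Between the two reactants, from the methyl member to the amino member the barrier in electronic energy above the minimum at the reactant end of the path at ωB97M-V/def2-TZVP//B3LYP-D3(BJ)/def2-SVP in the gas phase goes down by 4.9 kcal/mol, from 61.8 kcal/mol to 56.9 kcal/mol. The bond orders are of Wiberg's kind, in the IAO basis, at B3LYP-D3(BJ)/def2-SVP.

C8 is bonded to C6, the atom that takes up H7. How far has C6-H7 come in each member? C6-H7 at the transition state of the amino member, 1.20 Å, is shorter than that bond at the transition state of the methyl member, 1.35 Å, and the share of its change in bond order that C6-H7 has made at the transition state of the methyl member, 49%, is smaller than that at the transition state of the amino member, 72%. What then of N7-H7, the bond that hands over this hydrogen? N7-H7 at the transition state of the amino member, 1.69 Å, is longer than that bond at the transition state of the methyl member, 1.34 Å, and the share of its change in bond order that N7-H7 has made at the transition state of the amino member, 76%, is larger than that at the transition state of the methyl member, 54%. On the other side of C8 stands C5, and C4-C5 is the bond whose loss divides the molecule into the two products. Here C4-C5 at the transition state of the amino member, 1.83 Å, is shorter than that bond at the transition state of the methyl member, 2.14 Å, and the share of its change in bond order that C4-C5 has made at the transition state of the methyl member, 61%, is larger than that at the transition state of the amino member, 40%.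

Inside each member the bonds can also be set against one another. For the methyl group on C8, N7-H7 and C6-H7 are about equally far along at the transition state of the methyl member. For the amino group on C8, at the transition state of the amino member, C6-H7 is further along than C4-C5, and at the transition state of the amino member, C4-C5 is less advanced than N7-H7. Where does each saddle point lie on its path? The transition state of the methyl member is central, while the transition state of the amino member is late. And where does the step end? The reaction energy in electronic energy between the minima at the two ends of the path at ωB97M-V/def2-TZVP//B3LYP-D3(BJ)/def2-SVP in the gas phase for the amino member, 20.0 kcal/mol, is higher than that for the methyl member, 18.2 kcal/mol.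

Does the C6-H7 distance at the transition state go along with the barrier here?

In this pair the lower barrier in electronic energy above the minimum at the reactant end of the path at ωB97M-V/def2-TZVP//B3LYP-D3(BJ)/def2-SVP in the gas phase goes with the shorter C6-H7 distance at the transition state.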